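The question is which bonds change between which labelled atoms in `C[C@H](C[Si](C)(C)C)[c:4]1[n:9][s:5][c:2](=O)[o:3]1>>C[C@H](C[Si](C)(C)C)[C:4]#[N+:9][S-:5].O=[C:2]=[O:3]`, and how high the barrier of that step stands. C4 carries a branched alkyl group, joined through a stereocentre that bears a hydrogen, a methyl group and a methylene group, and that methylene group ends in a trimethylsilyl group. C2 carries a carbonyl oxygen, and its two ring neighbours are O3 and S5, while the ring neighbours of C4 are O3 and N9. The step drawn here, read from left to right, is a loss of carbon dioxide from a 1,3,4-oxathiazol-2-one to a nitrile sulfide.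

The reactant `C[C@H](C[Si](C)(C)C)[c:4]1[n:9][s:5][c:2](=O)[o:3]1` is a ring of five members. Going round it, C4 is joined to N9, N9 to S5, S5 to C2, C2 to O3, and O3 back to C4. Two bonds break, C4-O3 and S5-C2, and no new bond forms between atoms that were apart. The ring opens at these two places, and the unit made of C2, O3 and the carbonyl oxygen departs as `O=[C:2]=[O:3]`. In that molecule C2-O3 rises to a double bond, and C2 now bears two double bonds to oxygen and has no tie to sulfur. The other product, `C[C@@H]([C:4]#[N+:9][S-:5])C[Si](C)(C)C`, is an open chain in which C4-N9 is a triple bond. N9 bears a formal positive charge, and S5 stands at the end of the chain with a formal negative charge, bonded to nitrogen alone. C4 keeps its branched alkyl group, and none of the bonds at the stereocentre changes.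

Barriers from the reactant at its lowest located minimum, in electronic energy, in the gas phase, on geometries optimised at B3LYP-D3(BJ)/def2-SVP. The barrier of this step: 32.2 kcal/mol at B3LYP-D3(BJ)/def2-SVP; 31.5 kcal/mol at B3LYP-D3(BJ)/def2-TZVP; the move, -0.7 kcal/mol. The class's own record, 97 steps computed alike: a median move of -0.6 kcal/mol, eight of ten from -0.8 kcal/mol to -0.3 kcal/mol: this step lies inside that span. What to allow for on a next step of this class computed alike: 0.3 kcal/mol around the barrier at B3LYP-D3(BJ)/def2-SVP with the class's median added, as in eight of ten or more of these steps. For this step the sum is 31.6 kcal/mol and the barrier at B3LYP-D3(BJ)/def2-TZVP 31.5 kcal/mol: 0.1 kcal/mol apart, within the allowance.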